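`CCO[C:3]1=[C:7](Cl)[CH2:4][S:6](=O)(=O)[CH2:9]1`

Notes to self, reading the ring before anything else. C3 carries the ethoxy group through its oxygen, C7 carries the chlorine, and these two carbons share the one carbon-carbon double bond of the ring. C4 is a methylene carbon bonded to C7, C9 is a methylene carbon bonded to C3, and both are bonded to S6, which holds two oxygens as a sulfone. Walking round gives S6, C4, C7, C3, C9 and back to S6: a five-membered ring. The two halves differ, with chlorine on the side of C4 and ethoxy on the side of C9, so C4 and C9 are two distinct methylene carbons.

The step as drawn: `CCO[C:3]1=[C:7](Cl)[CH2:4][S:6](=O)(=O)[CH2:9]1>>CCO[C:3]([C:7](Cl)=[CH2:4])=[CH2:9].O=[S:6]=O`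

Now the two sides, atom by atom. On the right the sulfur stands apart with both its oxygens as sulfur dioxide, `O=[S:6]=O`, and the carbons make up the open chain `[CH2:4]=[C:7](Cl)[C:3](=[CH2:9])OCC`, a diene. Two bonds break, C4-S6 and C9-S6, and both belong to this one step. C4-C7 rises to a double bond, and C3-C9 rises to a double bond. C7-C3, the old ring double bond, drops to a single bond and ends up as the link between the two new double bonds. No bond forms between C4 and C9, so the ring is not rebuilt: take the sulfur out of the five ring atoms and a chain of four carbons is left. The ethoxy group stays on C3 and the chlorine stays on C7, so the two inner carbons of the diene carry these groups, and C4 and C9 are its bare methylene ends. How high is the saddle point between the ring and the two products?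

Each number in a solvent rests on single points at the gas-phase geometries, in electronic energy at B3LYP-D3(BJ)/def2-SVP, and is set against the gas phase; the barrier is counted from the minimum at the reactant end of the path; up to 0.5 kcal/mol counts as about the same. The calculation finds a barrier of 17.9 kcal/mol in the gas phase for this step. For acetonitrile, the conductor-like model lowers the barrier by 0.2 kcal/mol; SMD lowers it by 0.1 kcal/mol: both count as about the same as in the gas phase. For toluene, the conductor-like model raises the barrier by 0.1 kcal/mol; SMD raises it by 0.2 kcal/mol: both count as about the same as in the gas phase. In the conductor-like model the barrier comes out about the same in acetonitrile and in toluene: 0.3 kcal/mol apart. By charge is meant the IAO charge. The labelled atoms are C3, C7, C4, C9 and S6 of the ring as drawn: C4-S6 and C9-S6 break, C4-C7 and C3-C9 rise to double bonds, and C7-C3 drops to a single bond. Signs aside, the labelled atoms bear 0.53 e less charge at the transition state than at the reactant end of the path. In every 100 steps computed alike whose labelled atoms bear over 0.10 e less charge, signs aside, at the transition state, acetonitrile in the conductor-like model lowers the barrier in 31, raises it in 34 and leaves it about the same in 35: this step belongs to the 35 with about the same barrier; in SMD acetonitrile leaves this step's barrier about the same. On the same geometries the more reliable ωB97M-V/def2-TZVP gives this step a gas-phase barrier of 32.3 kcal/mol.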